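Two bonds have to be made in `CC(=O)[CH:6]=[N+:3]=[N-:7].CN(C)[C:1]#[N:4]>>CC(=O)[C@@H:6]1[N:3]=[N:7][N:4]=[C:1]1N(C)C`: C6-C1 and N7-N4. Nothing breaks outright: every other change is one of bond order. As drawn, from left to right, this step is a 1,3-dipolar cycloaddition of a diazo compound to a nitrile. The diazo compound `CC(=O)[CH:6]=[N+:3]=[N-:7]` holds the reacting chain of three atoms, C6, N3 and N7. C6 carries one hydrogen and an acetyl group, and a double bond joins it to N3. N3 bears the formal positive charge, and a second double bond joins it to the terminal N7, which bears the formal negative charge. None of the atoms of the acetyl group is among the reacting atoms. The nitrile `CN(C)[C:1]#[N:4]` has C1 triply bonded to N4, with a dimethylamino group on C1 and nothing further on N4. The two molecules join at both ends of the chain: C6, the carbon end, bonds to C1, and N7, the nitrogen end, bonds to N4. C6-N3 drops to a single bond, and C1-N4 drops to a double bond. N3-N7 is drawn as a double bond on both sides of the arrow. What is new in `CC(=O)[C@@H:6]1[N:3]=[N:7][N:4]=[C:1]1N(C)C` is a five-membered ring of C6, N3, N7, N4 and C1, with three nitrogen atoms in a row and no formal charges. C6 now bears its hydrogen, the acetyl group, N3 and C1, and it is a stereocentre; C1 bears the dimethylamino group and the double bond to N4. On geometries from B3LYP-D3(BJ)/def2-SVP throughout: electronic energies in the gas phase, with barriers from the separated molecules. The barrier of this step: 19.9 kcal/mol at B3LYP-D3(BJ)/def2-SVP; 23.7 kcal/mol at ωB97M-V/def2-TZVP; the move, +3.8 kcal/mol. The 44 steps of its class computed alike show +3.5 kcal/mol in the median for that change, eight of ten between +2.9 kcal/mol and +6.3 kcal/mol: this step lies inside that span. The barrier at B3LYP-D3(BJ)/def2-SVP with the class's median added came within 2.8 kcal/mol of the barrier at ωB97M-V/def2-TZVP in eight of ten or more of these steps: allow for as much on a next step of the class. For this step the sum is 23.4 kcal/mol and the barrier at ωB97M-V/def2-TZVP 23.7 kcal/mol: 0.3 kcal/mol apart, within the allowance; without the median added the miss is 3.8 kcal/mol; this step is itself among the 44 steps counted.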